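`CCOC(=O)[C:4]1=[C:1](C)[CH2:3][N:2]=[N:5][CH2:7]1>>CCOC(=O)[C:4]([C:1](C)=[CH2:3])=[CH2:7].[N:2]#[N:5]`

`CCC[C:4]1=[C:1](C)[CH2:3][N:2]=[N:5][CH2:7]1>>CCC[C:4]([C:1](C)=[CH2:3])=[CH2:7].[N:2]#[N:5]`

Read from left to right, both reactions drawn here are of one class: each is a retro-Diels-Alder loss of dinitrogen from a 3,6-dihydropyridazine to a diene.

The two structures differ at one position: C4 bears an ethoxycarbonyl group in the ethoxycarbonyl member and a propyl group in the propyl member. The rest of the drawing is shared. Each reactant is a six-membered ring in which two neighbouring nitrogen atoms are joined by a double bond, with a carbon-carbon double bond across the ring and a methylene group on either side. Around the ring the atoms run C4, C1, C3, N2, N5, C7, and C1 carries a methyl group. Two bonds break, C3-N2 and C7-N5. The drawing shows no new link between atoms that were unbonded. The other changes lie in bonds already present. C1-C4 drops to a single bond. C3-C1 and C4-C7 each rise to a double bond. N5-N2 rises to a triple bond. C4, the atom bearing the varied group, keeps its three neighbours. It is bonded to C7, an atom that loses a bond. The products are dinitrogen and an open-chain diene, which retains the methyl group on C1 and the varied group on C4, with methylene ends at C3 and C7.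

The numbers compared are electronic energies in the gas phase; both levels use one set of geometries, optimised at B3LYP-D3(BJ)/def2-SVP; at 1.0 kcal/mol or less a gap counts as too close to call; both members' barriers are counted from the reactant at its lowest located minimum. For the ethoxycarbonyl member the barrier at M06-2X/def2-TZVP is 12.7 kcal/mol, for the propyl member it is 14.1 kcal/mol: the ethoxycarbonyl member has the lower barrier, by 1.4 kcal/mol. At ωB97M-V/def2-TZVP the barrier is 14.2 kcal/mol for the ethoxycarbonyl member and 15.0 kcal/mol for the propyl member; the gap, 0.8 kcal/mol, is too close to call. Set against M06-2X/def2-TZVP, ωB97M-V/def2-TZVP moves the ethoxycarbonyl member's barrier by +1.5 kcal/mol and the propyl member's by +0.9 kcal/mol; taken as the propyl member's barrier less the ethoxycarbonyl member's, the gap is +1.4 kcal/mol at M06-2X/def2-TZVP and +0.8 kcal/mol at ωB97M-V/def2-TZVP, a move of 0.6 kcal/mol. Taking the counted pairs of the class together, 315 pairs of 253 reactions, a single barrier moves by a median of 1.1 kcal/mol, the gap of a pair by a median of 0.2 kcal/mol, signs left aside; eight of ten gaps stay within 0.3 kcal/mol; counted over the 146 pairs whose gap is called at M06-2X/def2-TZVP: the same order at ωB97M-V/def2-TZVP in 133, the other order in none, too close to call in 13; the count takes in this pair too. Where a further pair of the class comes in, take the gap at M06-2X/def2-TZVP as the estimate of the gap at ωB97M-V/def2-TZVP, usually to within 0.3 kcal/mol; the barriers themselves move at least twice as far: 1.1 kcal/mol in the median against 0.2 kcal/mol; none of these numbers says how accurate either level is. This pair's own move of the gap, 0.6 kcal/mol, lies beyond the 0.3 kcal/mol that covers eight cases of ten; and the order that is called at M06-2X/def2-TZVP cannot be called at ωB97M-V/def2-TZVP.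

How often such an estimate holds was counted on some computed cases of the class; for further cases it may hold less often.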